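Which bonds have to be made and broken in `[CH:6]#[N+:8][CH2-:2].c1ccc(C[CH:7]=[CH2:5])cc1>>c1ccc(C[C@H:7]2[CH:6]=[N:8][CH2:2][CH2:5]2)cc1`? As drawn, from left to right, this step is a 1,3-dipolar cycloaddition of a nitrile ylide to an alkene.

What does the ylide bring to the step? In `[CH:6]#[N+:8][CH2-:2]`, three heavy atoms form a chain. C6 carries one hydrogen and a triple bond to N8, N8 carries the formal positive charge, and C2 is a methylene end with the formal negative charge.

What does the alkene bring? In `[CH2:5]=[CH:7]Cc1ccccc1`, the double bond is terminal. C5 carries two hydrogens, while C7 carries one hydrogen and a methylene link to a phenyl ring.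

Which bonds change? Two bonds form: C6-C7 joins the ylide's carbon with one hydrogen to the substituted alkene carbon, and C2-C5 joins the methylene end to the terminal alkene carbon. C7-C5 drops to a single bond. No bond breaks outright.

What is new in the product? `[CH:6]1=[N:8][CH2:2][CH2:5][C@H:7]1Cc1ccccc1` holds a five-membered ring of C6, N8, C2, C5 and C7, with a carbon-nitrogen double bond in place of the ylide's triple bond. The formal charges are gone, and C7 is now a stereocentre bearing the phenylmethyl side chain.

Barriers from the separated molecules, in electronic energy, in the gas phase, on geometries optimised at B3LYP-D3(BJ)/def2-SVP. This step's barrier reads 7.4 kcal/mol at M06-2X/def2-TZVP and 7.2 kcal/mol at ωB97M-V/def2-TZVP, a move by -0.2 kcal/mol. Computed alike, 250 steps of its class show a median move of -0.2 kcal/mol; eight of ten are found in the span from -0.5 kcal/mol to +0.1 kcal/mol: this step lies inside that span. At -0.2 kcal/mol the class's median move adds little, so the allowance matters most; take the barrier at M06-2X/def2-TZVP of a next step computed alike and add the median of its class; the barrier at ωB97M-V/def2-TZVP should lie within 0.3 kcal/mol of that: in eight of ten cases or more a counted step stayed within the allowance. The bare distance between this step's two barriers is 0.2 kcal/mol; the sum comes to 7.2 kcal/mol with the median, 0.0 kcal/mol away: within the allowance. This step is itself among the 250 steps counted.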